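`c1ccc([C:9]#[N+:2][S-:3])cc1.C/[CH:7]=[CH:1]\C=O`

C9-C7 and S3-C1 are the two bonds we have to make, in the step we write on the board as `c1ccc([C:9]#[N+:2][S-:3])cc1.C/[CH:7]=[CH:1]\C=O>>C[C@H:7]1[C:9](c2ccccc2)=[N:2][S:3][C@H:1]1C=O`. As drawn, from left to right, this step is a 1,3-dipolar cycloaddition of a nitrile sulfide to an alkene. Let us read the left-hand side slowly. The nitrile sulfide `[S-:3][N+:2]#[C:9]c1ccccc1` carries a phenyl ring on C9; C9 is triple-bonded to N2, N2 bears the positive formal charge, and the terminal S3 bears the negative one. The alkene `C/[CH:7]=[CH:1]\C=O` has a methyl group on C7 and an aldehyde group on C1, and C7 and C1 are joined by a double bond.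

Nothing on the drawing has to break outright. C7-C1 drops to a single bond, and C9-N2 is drawn triple on the left and double on the right. So C9 takes on C7 at one end, S3 takes on C1 at the other, and N2 stays between C9 and S3. The drawn product holds a five-membered ring of three carbons, one nitrogen and one sulfur, with the phenyl ring, the methyl group and the aldehyde group as its substituents.

Before we put any energy on the board, we fix the terms: unless the sentence names something else, read every energy as electronic energy at B3LYP-D3(BJ)/def2-SVP in the gas phase and every barrier as measured from the complex of the two partners. And for the bonds, by bond order is meant the Wiberg bond order in the IAO basis, by charge the IAO charge.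

Now we walk along the path from the reactant end. The pairs to watch are C9 with C7 and S3 with C1. At 3% of the stretch of the path in which the bonds change, the electronic energy at B3LYP-D3(BJ)/def2-SVP in the gas phase is 8.6 kcal/mol above the complex of the two partners, with C9-C7 at 2.63 Å (bond order 0.07), S3-C1 at 3.03 Å (0.05).

What does it cost to reach the top of this path? The calculation gives a 13.2 kcal/mol barrier at B3LYP-D3(BJ)/def2-SVP in the gas phase, in electronic energy, above the complex of the two partners. Beside it stands a 16.1 kcal/mol barrier at ωB97M-V/def2-TZVP//B3LYP-D3(BJ)/def2-SVP in the gas phase, in electronic energy, above the complex of the two partners.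

Where on the path does that saddle point stand? The transition state lies at 33% of the stretch of the path in which the bonds change. And by the bond orders of C9-C7 and S3-C1, is this transition state early or late? At the transition state the two forming bonds stand, on average, at 27% of their change in bond order; under 40% counts as early and over 60% as late, so it is early; the per cent of the stretch measures something else, the place on the way. Along the path the bonds change in one stage.

Past the saddle point we turn again to the same two pairs, C9 with C7 and S3 with C1, and we keep C7-C1 and C9-N2 in mind from the drawing. At 75% of the stretch of the path in which the bonds change, the electronic energy at B3LYP-D3(BJ)/def2-SVP in the gas phase is 7.4 kcal/mol below the complex of the two partners, with C9-C7 at 1.62 Å (bond order 0.90), S3-C1 at 2.38 Å (0.65). The point at 75% of that stretch is not the path's end: its energy stands 19.3 kcal/mol above the minimum at the product end of the path. The path carries a -26.7 kcal/mol reaction energy at B3LYP-D3(BJ)/def2-SVP in the gas phase, in electronic energy, between the minima at the two ends of the path. B3LYP-D3(BJ)/def2-SVP puts this step's reaction energy too high: on the same geometries ωB97M-V/def2-TZVP gives -38.0 kcal/mol.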